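For the step `CC(C#N)([CH3:5])[CH2:8][OH:3]>>CC1(C#N)[CH2:5][CH2:8]1.[OH2:3]`, which bonds change, how far has each come at the transition state, and how high is the barrier?

C5 is a methyl carbon and C8 is a methylene carbon bearing the hydroxyl oxygen O3. Both hang on one quaternary carbon, which also carries a second methyl group and the cyano group, so the cyano group sits on neither reacting carbon. On the product side stand `CC1(C#N)[CH2:5][CH2:8]1`, a three-membered ring, and water, `[OH2:3]`. Four bonds must change: C5-C8 forms and O3-H5 forms, while C5-H5 breaks and C8-O3 breaks. The atoms C5, H5, O3 and C8 make up a ring of four atoms at the transition state.

The forecaster reasoned that the cyano group could only weakly stabilise any charge or radical character on C5 or C8. It reasoned that nothing would activate the ordinary alkyl hydrogen H5. It mistakenly thought the hydroxyl oxygen a poor proton acceptor while its bond to carbon was breaking, when in fact a departing hydroxyl grows more hydroxide-like and so more basic. It judged such a four-centre shift electronically disfavoured, and it expected a barrier above typical pericyclic values. The hydrogen transfer and the carbon-oxygen cleavage should be the most developed events, because the new carbon-carbon bond would have to form across a distance that must contract a great deal. The forecaster pictured C5-H5 as noticeably stretched and C5-C8 as still short of a full bond. It concluded that the breaking C5-H5 bond would be further along than the forming C5-C8 bond.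

The optimised saddle point has 2.22 Å for C5-C8 and 1.08 Å for O3-H5 and 1.61 Å for C5-H5 and 2.05 Å for C8-O3 at the transition state. The two breaking bonds start from C5-H5 measuring 1.10 Å at the reactant end of the path and C8-O3 measuring 1.41 Å. The two forming bonds end at C5-C8 measuring 1.50 Å at the product end of the path and O3-H5 measuring 0.97 Å. For the new ring bond, the blind forecast of 2.10 Å for C5-C8 at the transition state is 0.12 Å shorter than the calculated value and counts as a hit. The forecast of 1.35 Å for C5-H5 is 0.26 Å shorter than the calculated value.

How far has each bond come? Charges are IAO charges and bond orders are Wiberg bond orders in the IAO basis. C5-H5 has made 69% of its change in bond order at the transition state, while C5-C8 has made 34% of its change in bond order. The blind forecast that C5-H5 would be further along than C5-C8 at the transition state holds: C5-H5 is further along than C5-C8 at the transition state. The migrating hydrogen is the next question. Along the path C5-H5 and O3-H5 change together, and H5 carries a charge of 0.13 e on H5 at the reactant end of the path and then a charge of 0.29 e on H5 at the transition state. Across the remaining bonds, O3-H5 has made 64% of its change in bond order, and C8-O3 has made 56% of its change in bond order.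

Where between reactant and product does the saddle point lie? The four forming and breaking bonds have made 56% of their change in bond order on average, and this is a central transition state. The path runs in one stage.

Now the energy of the step. What follows is electronic energy at B3LYP-D3(BJ)/def2-SVP in the gas phase wherever nothing else is named, with each barrier counted from the minimum at the reactant end of the path. The calculation arrives at a barrier in electronic energy above the minimum at the reactant end of the path at B3LYP-D3(BJ)/def2-SVP in the gas phase that comes to 99.8 kcal/mol. The blind forecast of 88.0 kcal/mol for the barrier in electronic energy above the minimum at the reactant end of the path at B3LYP-D3(BJ)/def2-SVP in the gas phase lies 11.8 kcal/mol under the calculated value. The step closes with a reaction energy in electronic energy between the minima at the two ends of the path at B3LYP-D3(BJ)/def2-SVP in the gas phase that comes to 18.1 kcal/mol.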